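`C=CC[N+:5](=[CH2:7])[O-:6].C1CC1[CH:4]=[CH2:3]>>C=CC[N:5]1[CH2:7][C@H:4](C2CC2)[CH2:3][O:6]1`

`C=CC[N+:5](=[CH2:7])[O-:6].C[Se][CH:4]=[CH2:3]>>C=CC[N:5]1[CH2:7][C@H:4]([Se]C)[CH2:3][O:6]1`

Read from left to right, both reactions drawn here are of one class: each is a 1,3-dipolar cycloaddition of a nitrone to an alkene.

The nitrone is the same partner in the cyclopropyl member and in the methylseleno member. Its carbon C7 is double-bonded to the positively charged nitrogen N5, and N5 also carries the negatively charged oxygen O6 and an allyl group. The allyl double bond is drawn unchanged on both sides of the arrow and takes no part. The other partner in each reaction is an alkene with a bare methylene end, C3, and a carbon, C4, that bears the one substituent.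

The bond changes are the same in both members. Two bonds form: C7-C4 and O6-C3. C7-N5 drops to a single bond, C4-C3 drops to a single bond, and no bond breaks as drawn.

The one change is the group on C4, an atom that gains a new bond. In the cyclopropyl member, C4 is joined to a carbon of a three-membered carbon ring. In the methylseleno member, C4 is joined to a selenium atom that carries a methyl group.

Each product is a neutral saturated ring of five atoms: N5, C7, C4, C3 and O6. The allyl group stays on N5, and C4 keeps the group that it started with.

Electronic energy and the level B3LYP-D3(BJ)/def2-SVP apply to every barrier here; both media use one set of geometries, optimised in the gas phase; which barrier is the lower is said only for gaps over 1.0 kcal/mol; both members' barriers are counted from the separated molecules.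

The barriers in the gas phase are 9.1 kcal/mol for the cyclopropyl member and 6.4 kcal/mol for the methylseleno member: the methylseleno member has the lower barrier, by 2.7 kcal/mol.

The cyclopropyl member comes to a barrier of 11.8 kcal/mol in a conductor-like polarizable continuum model of acetonitrile, the methylseleno member to one of 10.3 kcal/mol: the two lie 1.5 kcal/mol apart, and the methylseleno member has the lower barrier.

With the change of medium the cyclopropyl member's barrier moves by +2.7 kcal/mol and the methylseleno member's by +3.9 kcal/mol: the gap (the methylseleno member's barrier less the cyclopropyl member's) goes from -2.7 kcal/mol to -1.5 kcal/mol and so moves by 1.2 kcal/mol.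

For the 161 pairs counted in this class, which 208 reactions make up, a gap moves by 0.4 kcal/mol in the median where a barrier moves by 2.9 kcal/mol (sizes alone), and by 1.0 kcal/mol or less in eight pairs of ten; of the 97 pairs whose gap is called in the gas phase, the order in the conductor-like model of acetonitrile is the same in 78, the reverse in 2 and too close to call in 17; this pair is among those counted.

For a further pair of this class, take the gap in the gas phase as the estimate of the gap in the conductor-like model of acetonitrile, usually to within 1.0 kcal/mol; against a gap's 0.4 kcal/mol, a barrier's own median move is 2.9 kcal/mol: twice as much or more; these numbers leave aside how near the continuum model comes to the truth.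

For this pair the gap's move is 1.2 kcal/mol: beyond the 1.0 kcal/mol that covers eight cases of ten; and the order stands: the lower barrier is the methylseleno member's in the gas phase and in the conductor-like model of acetonitrile.

How often such an estimate holds was counted on some computed cases of the class; for further cases it may hold less often.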